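`[N-:4]=[N+:1]=[O:7].COC(OC)/[CH:2]=[CH:3]/C>>COC(OC)[C@@H:2]1[N:4]=[N:1][O:7][C@H:3]1C`

`[N-:4]=[N+:1]=[O:7].C/[CH:3]=[CH:2]/CC#N>>C[C@@H:3]1[O:7][N:1]=[N:4][C@H:2]1CC#N`

Each of the two reactions drawn here, read from left to right, is a 1,3-dipolar cycloaddition of nitrous oxide to an alkene.

Common to both reactions is nitrous oxide, a chain of three atoms drawn with N4 at one end carrying the formal negative charge, N1 in the middle carrying the formal positive charge, and O7 at the other end. The other partner in each case is an alkene with a trans double bond C2-C3, and C3 bears a methyl group in both the dimethoxymethyl member and the cyanomethyl member. Two bonds form in each reaction: O7-C3 forms at the carbon with the methyl group, and N4-C2 forms at the other alkene carbon. No bond is drawn as breaking outright; O7-N1 drops to a single bond, and C3-C2 drops to a single bond. The one group that is changed sits on C2, an atom that gains a bond in the reaction. In the dimethoxymethyl member it is a carbon carrying one hydrogen and two methoxy groups; in the cyanomethyl member it is a methylene carrying a cyano group. Each product is a neutral five-membered ring running C3, O7, N1, N4, C2 and back to C3, with a double bond between N1 and N4 and single bonds elsewhere in the ring.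

Either member's barrier starts from the separated molecules; the numbers compared are electronic energies at B3LYP-D3(BJ)/def2-SVP; both media use one set of geometries, optimised in the gas phase; no lower barrier is named where the two lie within 1.0 kcal/mol. In the gas phase, the dimethoxymethyl member has a barrier of 22.0 kcal/mol and the cyanomethyl member one of 23.8 kcal/mol; the dimethoxymethyl member's is the lower by 1.8 kcal/mol. The dimethoxymethyl member's barrier stands at 22.2 kcal/mol and the cyanomethyl member's at 23.8 kcal/mol in a conductor-like polarizable continuum model of toluene; between the two lies a gap of 1.6 kcal/mol, the dimethoxymethyl member being the lower. From the gas phase to the conductor-like model of toluene the dimethoxymethyl member's barrier moves by +0.2 kcal/mol and the cyanomethyl member's by 0.0 kcal/mol; taken as the cyanomethyl member's barrier less the dimethoxymethyl member's, the gap is +1.8 kcal/mol in the gas phase and +1.6 kcal/mol in the conductor-like model of toluene, a move of 0.2 kcal/mol. Taking the counted pairs of the class together, 214 pairs of 201 reactions, the same change of medium moves a barrier by 0.2 kcal/mol in the median and a pair's gap by 0.2 kcal/mol, sizes without sign; eight of ten gaps move by 0.5 kcal/mol or less; where the gap is called in the gas phase, in 120 pairs, the order holds in the conductor-like model of toluene in 114, turns in none and is too close to call in 6; this pair is one of those counted. Should a further pair of this class come up, the gap in the gas phase carries over to the conductor-like model of toluene as it is, within 0.5 kcal/mol in eight cases of ten; the barriers themselves move no further in this class: 0.2 kcal/mol in the median against 0.2 kcal/mol; none of these numbers says how accurate the continuum model is. Here the gap moves by 0.2 kcal/mol, which is within the allowance of 0.5 kcal/mol; the dimethoxymethyl member has the lower barrier in the gas phase and in the conductor-like model of toluene alike: the order holds.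

How often such an estimate holds was counted on some computed cases of the class; for further cases it may hold less often.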